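For the step `CC[C:9](=[O:1])/[CH:6]=[C:2](/C)[O:7][C:8](=O)SC>>CC/[C:9]([O:1][C:8](=O)SC)=[CH:6]/[C:2](C)=[O:7]`, how far along its path does the saddle point lie, and where does that place this step among the others of its class?

The bond to be made is O1-C8 and the bond to be broken is O7-C8.

The step drawn here, read from left to right, is a 1,5-shift of an acyl group between the two oxygens of an enol ester of a 1,3-dicarbonyl compound.

In the reactant `CC[C:9](=[O:1])/[CH:6]=[C:2](/C)[O:7][C:8](=O)SC`, C8 is attached to O7, and O7 is attached to C2. C2 carries a methyl group and is double-bonded to C6, a carbon with one hydrogen. C6 is attached to C9, the carbon of a ketone, which is double-bonded to O1 and carries an ethyl group. Read from one end to the other, the reacting chain runs O1, C9, C6, C2, O7: five atoms, with C8 carried on the O7 end. C8 itself bears a doubly bonded oxygen and a sulfur atom with a methyl group on it, and these stay in place through the step.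

In the product `CC/[C:9]([O:1][C:8](=O)SC)=[CH:6]/[C:2](C)=[O:7]`, C8 with the same two substituents is attached to O1, and O7 is the oxygen of a ketone on C2, which keeps its methyl group. C9 keeps its ethyl group and is now double-bonded to C6.

Four further bonds change their order in the drawing. C9-C6 rises to a double bond, and C2-O7 rises to a double bond. O1-C9 drops to a single bond, and C6-C2 drops to a single bond. The carbon-carbon double bond thus moves one position along the chain, and the ketone moves from one end of the chain to the other. Reactant and product each contain one ketone, one carbon-carbon double bond and one ester link to C8. The two ends of the chain differ in what they carry: a methyl group at C2 and an ethyl group at C9, with the hydrogen of C6 between them on both sides of the arrow.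

At B3LYP-D3(BJ)/def2-SVP in the gas phase: electronic energies, counted from the minimum at the reactant end of the path; a bond's progress is the share made of its change in Wiberg bond order between the path's two ends.

This step's barrier is 18.4 kcal/mol and its reaction energy +0.5 kcal/mol.

The saddle point has O1-C8 at 1.68 Å (bond order 0.53) and O7-C8 at 1.66 Å (bond order 0.55).

The 73 steps of its class, computed alike, have a median of 50% for how far the two forming and breaking bonds have come at the saddle point, and eight of ten lie between 49% and 51%; here it is 49% on the mean: this step lies at the lower edge of that span, within a point of its end.

Cut in two at their median reaction energy, +0.3 kcal/mol, these steps stand so: the half with the lower reaction energies has its saddle points at a median of 50%, the other half at 51%: within a point of each other: in this class the two halves do not part; this step is of the half with the higher reaction energies.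

Its class beside two others computed alike, in the order of their median reaction energies; each gives that median and the median of how far the bonds have come at the saddle points: a 1,3-dipolar cycloaddition of a nitrile imine to an alkyne, 149 steps: -107.9 kcal/mol, 15%; a transfer of two hydrogens from an amine borane to an imine, 36 steps: -19.1 kcal/mol, 38%; this step's class, 73 steps: +0.3 kcal/mol, 50%.

In this step's class the bonds have come within one point of the class's median in eight of ten or more of the steps: so much to allow for on a next step of the class.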